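The two reactants are `[CH:9]#[C:3]C` and `N[C:6](=O)[O:4]O`, and the product is `C/[C:3](=[CH:9]/[C:6](N)=O)[O:4]O`. In the alkyne, C3 bears a methyl group and C9 bears a hydrogen atom. In the second reactant, C6 is a carbonyl carbon that carries an amino group and the oxygen O4, and O4 is bonded to a hydroxyl oxygen. Between reactants and product, C9-C6 forms, C3-O4 forms and C6-O4 breaks, and C3-C9 drops to a double bond. The reacting atoms C3, C9, C6 and O4 make up a ring of four atoms at the transition state.

The forecaster reasoned that adding a single bond to a triple bond through four centres should be electronically unfavourable. It reasoned that the electrophilic carbonyl carbon and the lone pairs on O4 would ease the barrier, while donation from the amino group would raise it again. The forecaster argued that C9 should be the nucleophilic end of the alkyne, because positive charge would then develop on C3 beside the methyl group. The forecaster concluded that the carbon-carbon contact would be fairly short at the saddle point, and that C3-O4 would still be long.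

The saddle point and the energies are the RGD1 data set's: electronic energies at B3LYP-D3/TZVP in the gas phase, each side as the set optimised it, each molecule on its own. The set assigned the saddle point to this reaction with a trained classifier and reports no path followed from it at a DFT level. Bond orders (Wiberg, IAO basis) and IAO charges are ours, at B3LYP-D3(BJ)/def2-SVP on the set's geometries.

The optimised saddle point has lengths of 1.89 Å for C9-C6 and 2.01 Å for C3-O4 and 1.63 Å for C6-O4 at the transition state. For the carbon-carbon contact, the forecast of 1.75 Å for C9-C6 was 0.14 Å too short, which counts as a hit. The forecast of 2.20 Å for C3-O4 was 0.19 Å too long. The bond orders tell how far each bond has changed: C9-C6 stands at 47% of its change in bond order, and C3-O4 stands at 29% of its change in bond order. The breaking bond completes the picture, where C6-O4 stands at 39% of its change in bond order. Concerning the two forming bonds, the blind forecast that C9-C6 would be further along than C3-O4 at the transition state holds: C9-C6 is further along than C3-O4 at the transition state. The former triple bond retains a bond order of 2.27 for C3-C9 at the transition state. Over the whole ring, on average the three forming and breaking bonds stand at 38% of their change in bond order, and the saddle point is early.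

The remaining question is how high the saddle point stands. The calculation finds a barrier of 50.0 kcal/mol above the separate reactants. On this energy, the blind forecast of 57.0 kcal/mol for the barrier was 7.0 kcal/mol too high. The two sides are separated by a -34.4 kcal/mol reaction energy. The back reaction meets a reverse barrier above the product that comes to 84.4 kcal/mol.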